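The first thought on seeing `C[N:5]([OH:7])[N:4](N)[CH3:3]>>C[N:5]([O-:7])[N:4]=[NH2+].[CH4:3]` is of a methyl group leaving as methane. On the other side stands a small molecule with a formal positive charge on its end nitrogen and a formal negative charge on O7. Three bonds are named by the drawing: C3-H7 forms, C3-N4 breaks and O7-H7 breaks. Counting from H7 over O7, N5 and N4 to C3 gives a ring of five atoms.

What should this cost? The forecaster reasoned that a methyl carbon should be a poor group to leave a nitrogen. It reasoned that the hydroxyl proton is only weakly acidic. The forecaster argued that so small a ring would force a bent hydrogen transfer, and that such a transfer should cost energy. The forecaster expected the new carbon-hydrogen bond and the gain in nitrogen-nitrogen bonding to pay back only part of these costs.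

What should the saddle point look like? The forecaster reasoned that charge separation in the products should cost energy, and that the transition state should therefore resemble the products. The forecaster concluded that C3-N4 should be stretched far towards breaking. It expected the hydrogen to sit closer to carbon than to oxygen. The forecaster judged the transition state to be late. The forecaster guessed a figure for the barrier and for each of the two lengths.

How far does C3-N4 stretch? The calculation has C3-N4 at 1.46 Å at the reactant end of the path and C3-N4 at 2.33 Å at the transition state. The forecast of 2.05 Å for C3-N4 is 0.28 Å shorter than the calculated value.

And how far does O7-H7 stretch? Computed values here are O7-H7 at 0.98 Å at the reactant end of the path and O7-H7 at 1.08 Å at the transition state. The forecast of 1.30 Å for O7-H7 is 0.22 Å longer than the calculated value.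

Where does the hydrogen stand relative to the methyl carbon? The new bond is C3-H7. On the computed path there is C3-H7 at 1.67 Å, and then C3-H7 at 1.10 Å at the product end of the path. The forecast that the hydrogen would sit closer to carbon than to oxygen at the transition state does not hold.

How high is the climb to that geometry? What follows is electronic energy at ωB97M-V/def2-TZVP on geometries from B3LYP-D3(BJ)/def2-SVP in the gas phase wherever nothing else is named, with each barrier counted from the minimum at the reactant end of the path. On the geometries optimised at B3LYP-D3(BJ)/def2-SVP, the saddle point's and those of the minima on both sides, the barrier in electronic energy above the minimum at the reactant end of the path in the gas phase comes to 43.7 kcal/mol at B3LYP-D3(BJ)/def2-SVP, 53.5 kcal/mol at M06-2X/def2-TZVP and 52.2 kcal/mol at ωB97M-V/def2-TZVP. The blind forecast of 48.0 kcal/mol for the barrier in electronic energy above the minimum at the reactant end of the path at ωB97M-V/def2-TZVP//B3LYP-D3(BJ)/def2-SVP in the gas phase lies 4.2 kcal/mol under the calculated value. For the step as a whole, the calculation arrives at a reaction energy of -15.8 kcal/mol in electronic energy between the minima at the two ends of the path at ωB97M-V/def2-TZVP//B3LYP-D3(BJ)/def2-SVP in the gas phase.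

What remains is how the electrons are shared out at the saddle point. Bond orders are Wiberg bond orders in the IAO basis and charges are IAO charges, at B3LYP-D3(BJ)/def2-SVP. For the two bonds that break, the bond order of C3-N4 at the transition state, 0.40, is smaller than that of O7-H7, 0.63. Beside them stands C3-H7 with a bond order of 0.27 at the transition state. Around N5 the values are N5-N4 with a bond order of 1.27 and N5-O7 with a bond order of 1.02.

Where does the charge go? On the methyl carbon there is -0.30 e on C3 at the reactant end of the path and -0.63 e on C3 at the transition state. On the migrating atom there is 0.31 e on H7 at the reactant end of the path and 0.26 e on H7 at the transition state.

How far has each bond come? C3-N4 has covered 60% of the way to its product bond order. C3-H7 has covered 28% of the way to its product bond order, and O7-H7 has covered 28% of the way to its product bond order. At the transition state, C3-H7 is less advanced than C3-N4. Of the bond to oxygen, the same can be said: at the transition state, O7-H7 is less advanced than C3-N4.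

And how is the change spread along the path? The path runs in one stage, with a synchronicity of 0.73 at the transition state. Along the path C3-H7 and O7-H7 change together. The three forming and breaking bonds have made 38% of their change in bond order on average at the transition state. The blind forecast that the transition state would be late does not hold: the transition state is early.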